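What changes in the step `C[C:6]([CH:3]=[CH2:5])=[CH2:9].O=C[CH:2]=[CH2:8]>>C[C:6]1=[CH:3][CH2:5][CH2:8][C@@H:2](C=O)[CH2:9]1`, how is its barrier corrected, and what margin does that leave for a further step of its class? The ring of atoms in which the bonds change runs C5, C3, C6, C9, C2, C8 and back to C5 at the saddle point, and the transition state is exo, with the formyl group s-cis to the C8-C2 double bond. As drawn, from left to right, this step is a Diels-Alder reaction. The diene is a chain of four carbons, with double bonds C5-C3 and C6-C9 joined through C3-C6 and a methyl group on C6. The dienophile has its double bond at C8-C2, with a formyl group on C2 and C8 as a methylene end. C5-C8 and C9-C2 form as new single bonds. C5-C3, C6-C9 and C8-C2 each drop to a single bond, and C3-C6 rises to a double bond. The product is a carbocycle in which C6 bears the methyl group, C3 one hydrogen, and C2 the formyl group and one hydrogen, with C2 drawn as a stereocentre. In this class two molecules meet at the saddle point; its barriers here are measured from the separated molecules, at B3LYP-D3(BJ)/def2-SVP, on that level's own geometries and harmonic frequencies, each gas ideal at 1 atm, 298.15 K. To reach a free energy of activation the electronic barrier is corrected for zero-point energy, for thermal enthalpy and, through minus the temperature times its change, for entropy. In free energy the barrier of this step reads 25.3 kcal/mol, in electronic energy 11.3 kcal/mol: they differ by the correction, +14.0 kcal/mol. The entropy term alone comes to +12.9 kcal/mol: at the saddle point two molecules move as one unit, and free motion has turned into vibration. 3,917 steps of the class are counted: their median correction is +15.0 kcal/mol, and four of five run from +14.2 kcal/mol to +15.8 kcal/mol; this step's correction lies under that range. For a further step of the class: its electronic barrier plus 15.0 kcal/mol, margin 0.8 kcal/mol: enough in at least four of five counted steps. Here: 11.3 kcal/mol plus 15.0 kcal/mol makes 26.3 kcal/mol, against 25.3 kcal/mol computed: 1.0 kcal/mol apart, outside the margin. B3LYP-D3(BJ)/def2-SVP puts this step's electronic barrier too low: on the same geometries ωB97M-V/def2-TZVP gives 18.7 kcal/mol.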